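Two bonds have to be made in `C1CC[CH:7]=[N+:5]([O-:6])C1.C[N:4]=[CH2:8]>>C[N:4]1[O:6][N:5]2CCCC[C@H:7]2[CH2:8]1`: C7-C8 and O6-N4. As drawn, from left to right, this step is a 1,3-dipolar cycloaddition of a nitrone to an imine. This way round is one of two ways in which these two partners could add; calculation alone does not settle which way such partners take in an experiment. What are you starting from? The nitrone `[O-:6][N+:5]1=[CH:7]CCCC1` is a six-membered ring of N5, C7 and four methylene carbons. N5 carries the formal positive charge and O6 the formal negative one, and C7, double-bonded to N5, bears one hydrogen. Its partner, the imine `[CH2:8]=[N:4]C`, has a methylene end at C8, double-bonded to N4, and N4 bears a methyl group. Which end meets which? C7 takes C8, and O6 takes N4. What happens to the double bonds? C7-N5 drops to a single bond. C8-N4 drops to a single bond as well. And the product? In `C[N:4]1[CH2:8][C@@H:7]2CCCC[N:5]2[O:6]1` a new five-membered ring of O6, N5, C7, C8 and N4 shares the C7-N5 bond with the six-membered ring, and the formal charges are gone. C7 now bears C8 and is a stereocentre with its one hydrogen; N4 bears O6, C8 and its methyl group. The geometries come from B3LYP-D3(BJ)/def2-SVP; the barriers, electronic energies in the gas phase, count from the separated molecules. The transition state computed for this step is the endo one; the exo one lies lower in energy. The barrier of this step: 20.4 kcal/mol at B3LYP-D3(BJ)/def2-SVP; 26.0 kcal/mol at B3LYP-D3(BJ)/def2-TZVP; the move, +5.6 kcal/mol. Computed alike, 65 steps of its class show a median move of +5.2 kcal/mol; eight of ten moves range from +4.1 kcal/mol to +6.7 kcal/mol: this step lies inside that span. For a next step of this class computed alike, add the class's median to its barrier at B3LYP-D3(BJ)/def2-SVP and allow 1.5 kcal/mol either way for the barrier at B3LYP-D3(BJ)/def2-TZVP: among the steps counted the allowance covered eight of ten or more. Before anything is added, this step's two barriers stand 5.6 kcal/mol apart; with the median added the sum reads 25.6 kcal/mol and misses by 0.4 kcal/mol: within the allowance. None of the 65 steps counted is this step.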